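`C[Si](C)(C)[C:7]1=[C:5](Cl)[CH2:2][N:9]=[N:3][CH2:8]1>>C[Si](C)(C)[C:7]([C:5](Cl)=[CH2:2])=[CH2:8].[N:9]#[N:3]`

`O=[N+]([O-])[C:7]1=[C:5](Cl)[CH2:2][N:9]=[N:3][CH2:8]1>>O=[N+]([O-])[C:7]([C:5](Cl)=[CH2:2])=[CH2:8].[N:9]#[N:3]`

The two reactions shown share their class: either one, taken from left to right as drawn, is a retro-Diels-Alder loss of dinitrogen from a 3,6-dihydropyridazine to a diene.

The single change between the two structures is the group on C7: a trimethylsilyl group in the trimethylsilyl member, a nitro group in the nitro member. On the left-hand side of each reaction stands one molecule, a six-membered ring with two adjacent nitrogens. The ring runs C7, C5, C2, N9, N3, C8 and back to C7, with chlorine on C5 and double bonds at C5-C7 and N3-N9. On the right-hand side stand two molecules: an open-chain diene and dinitrogen. In both members the bonds C2-N9 and C8-N3 are gone. C2-C5 rises to a double bond, C7-C8 rises to a double bond, and C5-C7 drops to a single bond, which makes C2 and C8 the methylene ends of the diene. N3-N9 becomes the triple bond of dinitrogen. On the left-hand side the changed group sits on C7, an atom of the ring double bond and the neighbour of C8, which carries one of the bonds that break. On the right-hand side the group is on C7 of the diene, the carbon that joins C5 and C8.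

Which member has the lower, that is the more negative, reaction energy is said only for differences above 1.0 kcal/mol; the four reaction energies are computed at B3LYP-D3(BJ)/def2-SVP for the gas phase; a reaction energy is, for both members, the difference between the separate, relaxed molecules of the two sides, left-hand side subtracted from right-hand side; neither kind of energy has structures of its own: structures and harmonic frequencies are those of B3LYP-D3(BJ)/def2-SVP; free energy is meant at 298.15 K, with each molecule as an ideal gas at 1 atm; both reactions split one molecule into two; the entropy gained with the new free motion enters only the free energy, with a minus sign.

In electronic energy, -27.6 kcal/mol is computed as the reaction energy of the trimethylsilyl member, -31.5 kcal/mol as that of the nitro member: a difference of 3.9 kcal/mol, and the nitro member lies lower.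

The trimethylsilyl member's reaction energy in free energy amounts to -42.8 kcal/mol, the nitro member's to -46.2 kcal/mol; the two differ by 3.4 kcal/mol, with the nitro member the lower.

The difference, the nitro member's reaction energy less the trimethylsilyl member's, is itself a reaction energy: that of a formal exchange, the nitro member's reaction run forwards and the trimethylsilyl member's run backwards.

On going from electronic energy to free energy the reaction energy of the trimethylsilyl member shifts by -15.2 kcal/mol, the one of the nitro member by -14.7 kcal/mol; the difference was -3.9 kcal/mol and becomes -3.4 kcal/mol: a change of 0.5 kcal/mol.

From 253 reactions of this class 315 pairs were formed and counted: the median sizes are 14.8 kcal/mol for the shift of a reaction energy and 0.4 kcal/mol for the change of a difference; in eight pairs out of ten the change stays at 0.8 kcal/mol or less; a lower member is named in electronic energy in 240 pairs; in free energy that member stays lower in 216, gives way in none, and the call is too close in 24; this pair was itself counted for the class.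

For one more pair from the class, the difference in electronic energy is kept as the estimate in free energy, with 0.8 kcal/mol either way covering eight cases out of ten; of the 240 ranked pairs the ranking survives in 216; a difference changes by 0.4 kcal/mol in the median, a reaction energy on its own shifts by 14.8 kcal/mol: at least twice as much; the accuracy of the harmonic treatment is not what these counts test.

Held against that rule, this pair's difference changes by 0.5 kcal/mol, within the rule's 0.8 kcal/mol; and the nitro member keeps the lower reaction energy from electronic energy to free energy.

How often such an estimate holds was counted on some computed cases of the class; for further cases it may hold less often.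

With the geometries unchanged, a better level, ωB97M-V/def2-TZVP, gives electronic reaction energies of -33.8 kcal/mol for the trimethylsilyl member and -37.1 kcal/mol for the nitro member.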